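`CC[C:1]#[N+:7][O-:2].O=C/[CH:8]=[CH:3]/c1ccco1`

Five atoms carry the change: C1, N7 and O2 of `CC[C:1]#[N+:7][O-:2]`, and C8 and C3 of `O=C/[CH:8]=[CH:3]/c1ccco1`. At the saddle point these reacting atoms form a ring of five, with the aldehyde's carbonyl group s-trans to the C8-C3 double bond.

Which bonds are made? C1-C8 forms and O2-C3 forms. No bond is cut. The product is `CC[C:1]1=[N:7][O:2][C@H:3](c2ccco2)[C@H:8]1C=O`.

What becomes of the bonds already present? As drawn, C1-N7 is a triple bond in the first molecule and a double bond in the product. C8-C3 drops to a single bond. C3 keeps its furyl group and C8 its aldehyde group; C1 keeps its ethyl group.

Where were the structures found? The saddle point and the minima on both sides of it were optimised once, and all other levels are single points on those geometries. As for the convention, the level is B3LYP-D3(BJ)/def2-SVP in the gas phase and the energies are given in electronic energy, unless something else is named; a barrier is counted from the separated molecules.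

How high is the barrier at the level of the geometries, and how does the number differ at the other levels? These questions stay open until each answer arrives, one level after another.

What does the dispersion term do within the geometries' own level? In the calculation, at B3LYP-D3(BJ)/def2-SVP, in electronic energy, the D3(BJ) dispersion term lowers the barrier, counted from the separated molecules, by 7.9 kcal/mol.

What does the step to the next level do to the barrier? Here, in electronic energy in the gas phase, the change from B3LYP-D3(BJ)/def2-SVP to M06-2X/6-311+G(d,p)//B3LYP-D3(BJ)/def2-SVP raises the barrier, counted from the separated molecules, by 5.5 kcal/mol.

And the remaining level? For this same saddle point, in electronic energy in the gas phase, the change from B3LYP-D3(BJ)/def2-SVP to PBE0-D3(BJ)/def2-TZVP//B3LYP-D3(BJ)/def2-SVP raises the barrier, counted from the separated molecules, by 2.7 kcal/mol.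

Now the barriers themselves, in the same order. The geometries' own level yields a barrier of 5.6 kcal/mol in electronic energy above the separated molecules at B3LYP-D3(BJ)/def2-SVP in the gas phase.

With the dispersion term left out, the computed value is a barrier of 13.4 kcal/mol in electronic energy above the separated molecules at B3LYP/def2-SVP//B3LYP-D3(BJ)/def2-SVP in the gas phase.

The next single point comes out as a barrier of 11.1 kcal/mol in electronic energy above the separated molecules at M06-2X/6-311+G(d,p)//B3LYP-D3(BJ)/def2-SVP in the gas phase.

The remaining single point has a barrier of 8.3 kcal/mol in electronic energy above the separated molecules at PBE0-D3(BJ)/def2-TZVP//B3LYP-D3(BJ)/def2-SVP in the gas phase.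

What is the energy of the product relative to the two starting molecules? The calculation finds a reaction energy in electronic energy between the separate, relaxed molecules of the two sides at B3LYP-D3(BJ)/def2-SVP in the gas phase that comes to -30.5 kcal/mol.

The level that lacks the dispersion term has a reaction energy in electronic energy between the separate, relaxed molecules of the two sides at B3LYP/def2-SVP//B3LYP-D3(BJ)/def2-SVP in the gas phase that comes to -23.3 kcal/mol.

Next stands a reaction energy in electronic energy between the separate, relaxed molecules of the two sides at M06-2X/6-311+G(d,p)//B3LYP-D3(BJ)/def2-SVP in the gas phase that comes to -37.4 kcal/mol.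

The series closes with a reaction energy in electronic energy between the separate, relaxed molecules of the two sides at PBE0-D3(BJ)/def2-TZVP//B3LYP-D3(BJ)/def2-SVP in the gas phase that comes to -34.1 kcal/mol.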